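How far along its path does the saddle point of this step lie, and does the step go with its class?

Start with what has to be broken and made in the reaction as drawn, `C=[C:3]1[O:5][C:2](=O)[C@:7]1(C)c1ccco1>>C=[C:3]=[O:5].C[C:7](c1ccco1)=[C:2]=O`. Two bonds have to break, C7-C3 and C2-O5. Nothing new joins atoms that start apart: C7-C2 and O5-C3 are single bonds in the reactant, and each rises to a double bond. All four of these bonds belong to one ring.

The step drawn here, read from left to right, is a [2+2] cycloreversion of a 4-alkylidene beta-lactone to two ketenes.

Now look at the reactant, `C=[C:3]1[O:5][C:2](=O)[C@:7]1(C)c1ccco1`, atom by atom. Its ring has four atoms. Going round it, C3 is bonded to O5, O5 to C2, C2 to C7, and C7 back to C3. C2 carries a carbonyl oxygen outside the ring, so C2 is the carbonyl carbon of a cyclic ester, and O5 is the ring oxygen of that ester. C3 carries a methylene group outside the ring, joined by a double bond. C7 is the stereocentre and carries no hydrogen: besides its ring bonds to C2 and C3, it bears a methyl group and a furyl group, attached through the furan carbon next to the furan oxygen. The atoms of the furan ring carry no labels, and none of its bonds stands among those that change.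

Then follow the atoms into the products. Once C7-C3 and C2-O5 are gone, the ring has opened into two fragments. One fragment holds C3 and O5 with the methylene group. It is the parent ketene, `C=[C:3]=[O:5]`, with C3 as its central carbon and O5 as its oxygen. The other fragment holds C2 and C7, and it is the substituted ketene `C[C:7](c1ccco1)=[C:2]=O`. There C2 is the central carbon and keeps its carbonyl oxygen, while C7 is the end carbon and keeps its methyl and furyl groups. C7 is no longer a stereocentre. So the reacting atoms are these four, with the methylene group on C3, the carbonyl oxygen on C2, and the methyl and furyl groups on C7.

At B3LYP-D3(BJ)/def2-SVP in the gas phase: electronic energies, counted from the minimum at the reactant end of the path; a bond's progress is the share made of its change in Wiberg bond order between the path's two ends. The step has a barrier of 47.4 kcal/mol and a reaction energy of +19.4 kcal/mol. At the saddle point C7-C3 measures 1.77 Å (bond order 0.57) and C2-O5 measures 2.32 Å (bond order 0.15). There the two breaking bonds have come 63% of their way on the mean; in its class, 53 steps computed alike, the median is 57% and eight of ten lie between 54% and 62%: this step lies at the upper edge of that span, within a point of its end. Up to a reaction energy of +24.5 kcal/mol, their median, these steps make up the less uphill half, with saddle points at a median of 60%; the other half at 56%: in this class the bonds have come further at the saddle points of the less uphill steps; this step is of the less uphill half. Three classes computed alike, in the order of their median reaction energies, each with that median and with the median of how far the bonds have come at its saddle points: a retro-Diels-Alder loss of dinitrogen from the bicyclic adduct of an azine and an alkene, 214 steps: -35.3 kcal/mol, 39%; a [2+2] cycloaddition of two ketenes to a cyclobutane-1,3-dione, 68 steps: -27.8 kcal/mol, 39%; this step's class, 53 steps: +24.5 kcal/mol, 57%. Of every 100 steps of this step's class 0 have the bond in C7-C3's place further along at the saddle point, 98 the one in C2-O5's place, and in 2 the two are level or no call can be made; in this step C2-O5 is the further along. Eight of ten or more of the steps of this step's class keep within 5 points of its median; allow for as much on a next step of the class.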